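`C/[N:6]=[N+:9](\C)[N-:4]C(=O)C(F)(F)F.c1cc([C:3]#[CH:8])co1>>C[N:6]1[N:9](C)[N:4](C(=O)C(F)(F)F)[C:3](c2ccoc2)=[CH:8]1`

`COC(=O)[N-:4]/[N+:9](C)=[N:6]/C.c1cc([C:3]#[CH:8])co1>>COC(=O)[N:4]1[N:9](C)[N:6](C)[CH:8]=[C:3]1c1ccoc1`

One class holds both reactions shown: taken from left to right as drawn, either one is a 1,3-dipolar cycloaddition of an azimine to an alkyne.

The trifluoroacetyl member has a trifluoroacetyl group on N4 where the methoxycarbonyl member has a methoxycarbonyl group, and this exchange is the single change between the two reactions. The left-hand side of each reaction holds two molecules. One is the azimine, an open chain of the three nitrogens N6, N9 and N4, with a double bond between N6 and N9, a formal positive charge on N9 and a formal negative charge on N4. The other, the same in both reactions, is an ethynylfuran whose triple bond joins C8, which carries a hydrogen, to C3, which carries the furan ring. The right-hand side of each reaction holds one molecule, with a five-membered ring of N6, N9, N4, C3 and C8. That ring has two new bonds, N6-C8 and N4-C3. N6-N9 drops to a single bond, C8-C3 is now a double bond, and the formal charges on N9 and N4 are gone. No atom loses its bond to a neighbour. The changed group is joined through its carbonyl carbon to N4 on both sides: on the left-hand side to the charged end of the chain, on the right-hand side to a ring nitrogen bonded to N9 and C3. It therefore stands directly on an atom whose bonds change, and its trifluoromethyl or methoxy part lies one atom further off.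

Lower means more negative or less positive, and a lower member is named only where the two differ by more than 1.0 kcal/mol; for both members the reaction energy is taken between the separate, relaxed molecules of the two sides, right-hand side less left-hand side; only the level changes; the reaction energies stay electronic and in the gas phase; at neither level is a structure relaxed again: reactants and products stand as optimised at B3LYP-D3(BJ)/def2-SVP. At B3LYP/def2-SVP, -55.1 kcal/mol is computed as the reaction energy of the trifluoroacetyl member, -54.6 kcal/mol as that of the methoxycarbonyl member, 0.5 kcal/mol from each other: no lower member is named. The trifluoroacetyl member's reaction energy at B3LYP-D3(BJ)/def2-SVP amounts to -64.4 kcal/mol, the methoxycarbonyl member's to -63.3 kcal/mol: a difference of 1.1 kcal/mol, and the trifluoroacetyl member lies lower. The difference, the methoxycarbonyl member's reaction energy less the trifluoroacetyl member's, is itself a reaction energy: that of a formal exchange, the methoxycarbonyl member's reaction run forwards and the trifluoroacetyl member's run backwards. From B3LYP/def2-SVP to B3LYP-D3(BJ)/def2-SVP, -9.3 kcal/mol is the shift of the trifluoroacetyl member's reaction energy and -8.7 kcal/mol that of the methoxycarbonyl member's; the difference was +0.5 kcal/mol and becomes +1.1 kcal/mol: a change of 0.6 kcal/mol. The count for this class covers 570 pairs built from 377 reactions: a reaction energy shifts by 8.0 kcal/mol in the median, a difference by 0.4 kcal/mol (sizes only); eight in ten differences change by 0.9 kcal/mol at most; 460 pairs can be ranked at B3LYP/def2-SVP, and at B3LYP-D3(BJ)/def2-SVP the ranking is unchanged in 424, reversed in none and lost, as too close, in 36; the pairs counted for the class include this pair. If a further pair from the class is to be judged, carry the difference at B3LYP/def2-SVP over unchanged; eight times out of ten the difference at B3LYP-D3(BJ)/def2-SVP lies within 0.9 kcal/mol of that; in 424 of the 460 ranked pairs the lower member stays the same; for a single reaction energy the median shift is 8.0 kcal/mol: at least twice a difference's 0.4 kcal/mol; agreement between the two settings is counted; the accuracy of either level is a separate matter. Carried over unchanged, this pair's difference would be off by 0.6 kcal/mol, within the 0.9 kcal/mol allowed; at B3LYP/def2-SVP no lower member can be named, while at B3LYP-D3(BJ)/def2-SVP the trifluoroacetyl member lies lower.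

How often such an estimate holds was counted on some computed cases of the class; for further cases it may hold less often.

With the geometries unchanged, a better level, ωB97M-V/def2-TZVP, gives reaction energies of -60.9 kcal/mol for the trifluoroacetyl member and -61.6 kcal/mol for the methoxycarbonyl member. By those values the two reaction energies are too close to rank.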